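How high is the barrier for this addition, `[NH:5](C1C(C=C(NC(C)=O)C(C=1)=O)=O)[CH:6]C(C)C.[CH:8](=[CH2:9])C(OC)=O>>O=C1C([NH:5][C@H:6](C(C)C)[CH2:9][CH:8]C(=O)OC)=CC(=O)C(=C1)NC(C)=O`, and how long is the forming bond at the transition state?

On seeing the structures, the forecaster reasoned that the lone pair on N5 would make the radical at C6 a strong nucleophile, well matched to an electron-poor alkene. It then reasoned that the quinone ring and its carbonyl groups would pull that lone pair away from C6 and leave a weaker nucleophile. The forecaster expected the extended pi system to stabilise the radical and so to raise the barrier slightly. The isopropyl group on C6 should also hinder the approach, although attack at the open carbon C9 should keep that penalty small. The forecaster pictured the methyl acrylate lying on the quinone ring before reaction, and it reasoned that this contact would be partly lost when the alkene moved to the side chain. That loss should add to the barrier. The forecaster concluded that the barrier should be larger than the one of a simple nucleophilic radical. The forecaster expected a step that releases energy from a somewhat stabilised radical, and it reasoned that C6-C9 should stay long at the transition state.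

The change drawn is an attack of a carbon radical on an alkene bearing an acceptor group.

Take the height of the barrier first, and let us go slowly.

Gas-phase electronic energy is meant, measured from the two partners' complex. OrbMol v2 (a neural network potential) supplied the energies and geometries.

The computation returns a 20.4 kcal/mol barrier. The blind forecast of 10.0 kcal/mol for the barrier came out 10.4 kcal/mol too low. The energy balance of the step comes to a reaction energy of -0.5 kcal/mol between the path's two minima. The start is one located arrangement of the partners, in one conformer, which need not be the lowest.

Now go back to the drawn structures for your second question. C6 bears N5 and an isopropyl group, C9 is the unsubstituted alkene carbon of the methyl acrylate, and C8 carries the ester group. C6-C9 forms in this step, and C9-C8 becomes single in the product.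

The alkene bond shows a C9-C8 separation of 1.32 Å at the path's reactant end, C9-C8 measuring 1.36 Å at the saddle and C9-C8 measuring 1.48 Å at the path's end. On the radical side, the bond to nitrogen shows an N5-C6 separation of 1.29 Å at the path's start, N5-C6 measuring 1.35 Å in the transition structure and N5-C6 measuring 1.45 Å at the path's product end. The new bond appears with C6-C9 measuring 1.56 Å at the end of the path and C6-C9 measuring 2.19 Å at the transition state. The guess of 2.28 Å for C6-C9 lay 0.09 Å too long. The potential was built to copy ωB97M-V with def2-TZVPD. A hydrogen bond that is not drawn joins a hydrogen on nitrogen of the substrate to a carbonyl oxygen of the substrate at the start.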